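`CC(C)(C)O[C@@H:7]1[C:5](C)=[CH:1][O:8]1>>CC(C)(C)O/[CH:7]=[C:5](\C)[CH:1]=[O:8]`

`CC(C)O[C@@H:7]1[C:5](C)=[CH:1][O:8]1>>CC(C)O/[CH:7]=[C:5](\C)[CH:1]=[O:8]`

Taken from left to right as drawn, the one reaction is a four-electron ring opening of a 2H-oxete and so is the other.

Both reactions share one core, and that is where I start. On the left-hand side of each stands a four-membered ring with one oxygen in it. Read round that ring: C7 is bonded to O8, O8 to C1, C1 to C5 and C5 back to C7, with the double bond between C5 and C1 and a methyl group on C5. On the right-hand side of each stands an open chain with an aldehyde at C1 and a carbon-carbon double bond next to it. O8-C7 breaks, and the ring is gone. O8-C1 rises to a double bond, C5-C7 rises to a double bond, and C1-C5 drops to a single bond. The one group changed is the alkoxy group on C7: the tert-butoxy member has a tert-butoxy group there and the isopropoxy member an isopropoxy group. On the left-hand side that group sits on C7, the ring carbon bonded to O8; on the right-hand side it sits on C7 as well, a carbon of the C5-C7 double bond. Its oxygen stands directly on an atom whose bonds change, and the branching carbon beyond that oxygen stands one atom further off.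

Lower means further towards the negative; at 1.0 kcal/mol or less apart, two reaction energies are too close to call; what is compared throughout is the electronic reaction energy in the gas phase; right-hand side less left-hand side, taken between the reactant and the product, each at its lowest located minimum: that is either member's reaction energy; at neither level is a structure relaxed again: reactants and products stand as optimised at B3LYP-D3(BJ)/def2-SVP.

Taken at B3LYP-D3(BJ)/def2-SVP, the reaction energy is -31.7 kcal/mol in the tert-butoxy member's case and -30.5 kcal/mol in the isopropoxy member's: a difference of 1.2 kcal/mol, and the tert-butoxy member lies lower.

At B3LYP-D3(BJ)/def2-TZVP the reaction energy of the tert-butoxy member is -33.4 kcal/mol and that of the isopropoxy member -32.5 kcal/mol; with a difference of 0.9 kcal/mol no lower member is named.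

On paper, the isopropoxy member's reaction forwards and the tert-butoxy member's backwards add up to an exchange, whose energy is the isopropoxy member's reaction energy less the tert-butoxy member's.

From B3LYP-D3(BJ)/def2-SVP to B3LYP-D3(BJ)/def2-TZVP, -1.7 kcal/mol is the shift of the tert-butoxy member's reaction energy and -2.0 kcal/mol that of the isopropoxy member's; that takes the difference from +1.2 kcal/mol to +0.9 kcal/mol: a change of 0.3 kcal/mol.

In this class, where 368 pairs of 264 reactions are counted, a reaction energy shifts by 0.9 kcal/mol in the median, a difference by 0.6 kcal/mol (sizes only); eight in ten differences change by 1.2 kcal/mol at most; for the 303 pairs that can be ranked at B3LYP-D3(BJ)/def2-SVP, the ranking at B3LYP-D3(BJ)/def2-TZVP is the same in 286, reversed in none and too close to call in 17; this pair is part of that count.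

Given a further pair from this class, take the difference at B3LYP-D3(BJ)/def2-TZVP to be its value at B3LYP-D3(BJ)/def2-SVP: within 1.2 kcal/mol of that value eight times out of ten; the ranking is kept in 286 of 303 ranked pairs; for a single reaction energy the median shift is 0.9 kcal/mol, above the difference's 0.6 kcal/mol yet under two times that; what is measured is the change of level, not the error of either level.

Held against that rule, this pair's difference changes by 0.3 kcal/mol, within the rule's 1.2 kcal/mol; the ranking that can be given at B3LYP-D3(BJ)/def2-SVP, with the tert-butoxy member lower, is too close to call at B3LYP-D3(BJ)/def2-TZVP.

How often such an estimate holds was counted on some computed cases of the class; for further cases it may hold less often.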